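Study notes on one pair, structures first. The 3,5-difluorophenyl member as drawn: `[CH3:9][OH:5].Fc1cc(F)cc(C[CH:6]=[O:4])c1>>[CH2:9]=[O:5].Fc1cc(F)cc(C[CH2:6][OH:4])c1`. Methanol, `[CH3:9][OH:5]`, carries H9 on C9 and H5 on O5. The aldehyde, `[O:4]=[CH:6]Cc1cc(F)cc(F)c1`, has C6 double-bonded to O4, and C6 is joined to a methylene that bears the ring. The 3-furyl member has the same methanol and the aldehyde `[O:4]=[CH:6]Cc1ccoc1`. One ring is a six-membered carbon ring with two fluorines, the other a five-membered furan ring with one oxygen. The reacting atoms stay identical in both. The ring is the only change, and it sits on the methylene next to C6, on no atom that gains or loses a bond. H9-C9 and O5-H5 break, H9-C6 and H5-O4 form, C9-O5 rises to a double bond and C6-O4 drops to a single bond.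

The forecaster reasoned that the barrier would depend on how well C6 could accept H9 as a hydride. Two fluorines on the ring should pull electron density through the methylene and make C6 a better acceptor. The forecaster thought the 3-furyl ring would do nothing to enhance C6. The forecaster expected the 3,5-difluorophenyl member to have the lower barrier and guessed a definite gap between the two.

The level is ωB97M-V/def2-TZVP//B3LYP-D3(BJ)/def2-SVP in the gas phase, the energies are given in electronic energy and a barrier is counted from the separated molecules, unless something else is named. For the direction, the blind forecast that the 3,5-difluorophenyl member would have the lower barrier holds: the barrier in electronic energy above the separated molecules at ωB97M-V/def2-TZVP//B3LYP-D3(BJ)/def2-SVP in the gas phase for the 3-furyl member, 30.3 kcal/mol, is higher than that for the 3,5-difluorophenyl member, 29.2 kcal/mol. Set as one difference, the barrier in electronic energy above the separated molecules at ωB97M-V/def2-TZVP//B3LYP-D3(BJ)/def2-SVP in the gas phase of the 3,5-difluorophenyl member lies 1.1 kcal/mol below that of the 3-furyl member. The blind forecast of 1.2 kcal/mol for the gap by which the 3,5-difluorophenyl member would lie below the other, both barriers taken in electronic energy above the separated molecules at ωB97M-V/def2-TZVP//B3LYP-D3(BJ)/def2-SVP in the gas phase, came out 0.1 kcal/mol too large, which counts as a hit.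

Now each transition state, bond by bond. By bond order is meant the Wiberg bond order in the IAO basis, by charge the IAO charge, at B3LYP-D3(BJ)/def2-SVP. Start with H9-C6, the new bond at the carbon next to the methylene, then take H5-O4, H9-C9 and O5-H5. H9-C6, H5-O4, H9-C9 and O5-H5 are about equally far along at the transition state of the 3,5-difluorophenyl member, and at the transition state of the 3-furyl member, H9-C6, H5-O4, H9-C9 and O5-H5 are about equally far along. On the position along the path, the transition state is central in both members. Side by side at the saddle point, the two members are about the same in the mean share of their change in bond order that the four forming and breaking bonds have made, the charge on H9, the charge on C9, the charge on O5, the charge on H5, the charge on C6, the charge on O4 and the synchronicity, all at the transition state. Where the step ends: the reaction energy in electronic energy between the separate, relaxed molecules of the two sides at ωB97M-V/def2-TZVP//B3LYP-D3(BJ)/def2-SVP in the gas phase for the 3-furyl member, 3.4 kcal/mol, and that for the 3,5-difluorophenyl member, 2.7 kcal/mol, are about the same. For comparison, the pair has a second set of barriers: the barrier in electronic energy above the separated molecules at B3LYP-D3(BJ)/def2-SVP in the gas phase for the 3-furyl member, 21.3 kcal/mol, is higher than that for the 3,5-difluorophenyl member, 19.6 kcal/mol.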